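The starting material, `C[C@@H:9]1[C:5](c2ccc(Cl)cc2)=[CH:4][CH2:8][S:6]1(=O)=O`, is a five-membered ring in which the sulfur S6 carries two oxygens. S6 is bonded to two ring carbons, C8 and C9. C8 is a plain methylene. C9 carries one methyl group and one hydrogen, and it is the stereocentre. Next to C9 sits C5, which holds the chlorophenyl ring. C5 is double-bonded to C4, and C4 is bonded on to C8.

The full change is `C[C@@H:9]1[C:5](c2ccc(Cl)cc2)=[CH:4][CH2:8][S:6]1(=O)=O>>C/[CH:9]=[C:5](/c1ccc(Cl)cc1)[CH:4]=[CH2:8].O=[S:6]=O`. C9-S6 breaks and C8-S6 breaks, and sulfur dioxide leaves. C9-C5 rises to a double bond, C4-C8 rises to a double bond, and C5-C4 drops to a single bond, which leaves a diene of four carbons. Both paths break and make the same bonds. The fork lies in the alkene that results: one path gives the E-alkene `C=C/C(=C\C)c1ccc(Cl)cc1`, the other the Z-alkene `C=C/C(=C/C)c1ccc(Cl)cc1`, each with sulfur dioxide.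

From the structures alone, the forecaster reasoned that C8 and C9 must rotate as the sulfur departs. It reasoned that the methyl group on C9 would swing either outward or inward. To the forecaster, the E-alkene path would carry the methyl group inward, toward the hydrogens of C8. The Z-alkene path would carry it outward, next to the chlorophenyl ring, and that ring should be able to twist out of the way. The forecaster argued that the inward swing would cost more than the outward one. The forecaster expected that the Z-alkene path would have the lower barrier, and it guessed a size for the gap between the two.

The level is ωB97M-V/def2-TZVP//B3LYP-D3(BJ)/def2-SVP in the gas phase and the energies are given in electronic energy, unless something else is named; a barrier is counted from the reactant at its lowest located minimum. On the two barriers, the blind forecast that the Z-alkene path would have the lower barrier holds: the barrier in electronic energy above the reactant at its lowest located minimum at ωB97M-V/def2-TZVP//B3LYP-D3(BJ)/def2-SVP in the gas phase on the Z-alkene path, 32.7 kcal/mol, is lower than that on the E-alkene path, 38.3 kcal/mol. The blind forecast of 4.0 kcal/mol for the gap by which the Z-alkene path would lie below the other, both barriers taken in electronic energy above the reactant at its lowest located minimum at ωB97M-V/def2-TZVP//B3LYP-D3(BJ)/def2-SVP in the gas phase, came out 1.6 kcal/mol too small, which counts as a hit.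

The Z-alkene path is favoured over the E-alkene path, of the paths computed. Put as one figure, the barrier in electronic energy above the reactant at its lowest located minimum at ωB97M-V/def2-TZVP//B3LYP-D3(BJ)/def2-SVP in the gas phase of the Z-alkene path lies 5.6 kcal/mol below that of the E-alkene path.

What differs at the two transition states? By bond order is meant the Wiberg bond order in the IAO basis, at B3LYP-D3(BJ)/def2-SVP. The transition state is central in both paths. Following the E-alkene path to its transition state, the optimised structure has 2.16 Å for C9-S6 and 2.50 Å for C8-S6 at the E-alkene transition state. C9-S6 has covered 44% of the way to its product bond order, and C8-S6 has covered 65% of the way to its product bond order. C8-S6 is further along than C9-S6 at the E-alkene transition state.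

The Z-alkene path comes to its transition state with 2.20 Å for C9-S6 and 2.39 Å for C8-S6 at the Z-alkene transition state. C9-S6 has covered 47% of the way to its product bond order, and C8-S6 has covered 59% of the way to its product bond order.

Take C9-S6 across the two paths: C9-S6 at the Z-alkene transition state, 2.20 Å, is longer than that bond at the E-alkene transition state, 2.16 Å, and the share of its change in bond order that C9-S6 has made at the E-alkene transition state, 44%, and that at the Z-alkene transition state, 47%, are about the same. For C8-S6, C8-S6 at the Z-alkene transition state, 2.39 Å, is shorter than that bond at the E-alkene transition state, 2.50 Å, and the share of its change in bond order that C8-S6 has made at the E-alkene transition state, 65%, is larger than that at the Z-alkene transition state, 59%.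

Beyond the transition states lie the separated products, the diene and sulfur dioxide. The reaction energy in electronic energy between the separate, relaxed molecules of the two sides at ωB97M-V/def2-TZVP//B3LYP-D3(BJ)/def2-SVP in the gas phase on the E-alkene path, 19.7 kcal/mol, is higher than that on the Z-alkene path, 18.2 kcal/mol. For comparison, the barrier in electronic energy above the reactant at its lowest located minimum at B3LYP-D3(BJ)/def2-SVP in the gas phase on the E-alkene path, 23.7 kcal/mol, is higher than that on the Z-alkene path, 20.2 kcal/mol.

Does the C8-S6 distance at the transition state go along with the barrier here?

In this pair the lower barrier in electronic energy above the reactant at its lowest located minimum at ωB97M-V/def2-TZVP//B3LYP-D3(BJ)/def2-SVP in the gas phase goes with the shorter C8-S6 distance at the transition state.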